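Which groups sit on and next to the reacting atoms? The step as drawn is `CN(C)C(=O)[C@@H:3]([CH3:4])[N+:2](C)(C)[O-:6]>>CN(C)C(=O)[CH:3]=[CH2:4].C[N:2](C)[OH:6]`. In the reactant, `[CH3:4][C@H:3](C(=O)N(C)C)[N+:2](C)(C)[O-:6]`, C3 bears one hydrogen, the carbonyl carbon of the dimethylamide group, the methyl carbon C4 and the nitrogen N2, and it is a stereocentre. C4 carries three hydrogens, and H4 is one of them. N2 bears two methyl groups besides C3 and O6. It has a formal positive charge, and O6, bonded to nothing but N2, has a formal negative charge.

The step drawn here, read from left to right, is a Cope elimination.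

Where does H4 go? O6 and C4 share no bond; the chain between them runs through N2 and C3. In this step H4 passes from carbon to oxygen: the H4-C4 bond breaks and the H4-O6 bond forms.

What happens to the link between the carbon skeleton and the nitrogen? The C3-N2 bond breaks. It is the one bond that joins N2 to that skeleton, and with its loss the single reactant becomes two molecules. The bonds of the dimethylamide group stay as drawn, and so do those of the two methyl groups on N2.

What is new in the products? C4-C3 rises to a double bond, and `[CH2:4]=[CH:3]C(=O)N(C)C` results: C3 now bears the dimethylamide group, one hydrogen and the double bond, C4 is a methylene end, and the stereocentre is gone. In `C[N:2](C)[OH:6]`, O6 bears the former H4, and neither N2 nor O6 has a formal charge.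

Gas phase, electronic energies, barriers from the reactant at its lowest located minimum; the geometries come from B3LYP-D3(BJ)/def2-SVP. At B3LYP-D3(BJ)/def2-SVP this step's barrier is 17.5 kcal/mol, at B3LYP-D3(BJ)/def2-TZVP 19.4 kcal/mol: a move by +1.9 kcal/mol. Its class, 58 steps computed alike, has a median of +2.9 kcal/mol for that change, with eight of ten from +1.7 kcal/mol to +3.7 kcal/mol: this step lies inside that span. The barrier at B3LYP-D3(BJ)/def2-SVP with the class's median added came within 1.2 kcal/mol of the barrier at B3LYP-D3(BJ)/def2-TZVP in eight of ten or more of these steps: allow for as much on a next step of the class. For this step the sum is 20.4 kcal/mol and the barrier at B3LYP-D3(BJ)/def2-TZVP 19.4 kcal/mol: 1.0 kcal/mol apart, within the allowance; taken as it is, the barrier at B3LYP-D3(BJ)/def2-SVP misses that at B3LYP-D3(BJ)/def2-TZVP by 1.9 kcal/mol; this step is itself among the 58 steps counted. B3LYP-D3(BJ)/def2-TZVP puts this step's barrier too low: on the same geometries ωB97M-V/def2-TZVP gives 28.6 kcal/mol.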